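The bonds to account for in `CN(C)C(=O)c1cc[c:3](-[c:5]2[n:8][o:4][c:7](=O)[o:2]2)o1>>CN(C)C(=O)c1cc[c:3]([N:8]=[C:5]=[O:2])o1.O=[C:7]=[O:4]` are four. C3-N8 forms, while C3-C5, N8-O4 and C7-O2 break. As drawn, from left to right, this step is a loss of carbon dioxide from a dioxazolone to an isocyanate (the Lossen type).

Read the drawing atom by atom. The ring on C3 has five members: C5, N8, O4, C7 and O2. The furan carbon C3 trades its bond to C5 for a bond to N8. On the product side, C5 stands between N8 and O2 in the isocyanate, and C5-O2 gains double-bond character. C7 leaves with O4 and its carbonyl oxygen as carbon dioxide, and O4-C7 rises to a double bond. The dimethylamide group on the furan ring appears unchanged on both sides of the arrow.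

That is a lot of bookkeeping for one step, and a chemist wants to know what it costs. The saddle point and the minima on both sides were optimised at B3LYP-D3(BJ)/def2-SVP, and every other level here is a single point on those geometries. How high is the barrier? What does it read at the other levels? What does the dispersion term contribute?

The level is B3LYP-D3(BJ)/def2-SVP in the gas phase, the energies are given in electronic energy and a barrier is counted from the reactant at its lowest located minimum, unless something else is named. For the level of the geometry, the calculation arrives at a 40.7 kcal/mol barrier at B3LYP-D3(BJ)/def2-SVP in the gas phase, in electronic energy, above the reactant at its lowest located minimum. The next single point on these structures comes to a 40.8 kcal/mol barrier at B3LYP/def2-SVP//B3LYP-D3(BJ)/def2-SVP in the gas phase, in electronic energy, above the reactant at its lowest located minimum. With the other basis set, the saddle point stands at a 39.4 kcal/mol barrier at B3LYP/6-31G(d)//B3LYP-D3(BJ)/def2-SVP in the gas phase, in electronic energy, above the reactant at its lowest located minimum.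

Now the whole step, from `CN(C)C(=O)c1ccc(-c2noc(=O)o2)o1` to `CN(C)C(=O)c1ccc(N=C=O)o1` and `O=C=O`. The level of the geometry yields a reaction energy of -43.5 kcal/mol at B3LYP-D3(BJ)/def2-SVP in the gas phase, in electronic energy, between the separate, relaxed molecules of the two sides. Next in the same order comes a reaction energy of -46.8 kcal/mol at B3LYP/def2-SVP//B3LYP-D3(BJ)/def2-SVP in the gas phase, in electronic energy, between the separate, relaxed molecules of the two sides. The other basis set brings a reaction energy of -41.5 kcal/mol at B3LYP/6-31G(d)//B3LYP-D3(BJ)/def2-SVP in the gas phase, in electronic energy, between the separate, relaxed molecules of the two sides.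

Back at the saddle point, the barriers can now be set side by side, level by level. On the dispersion term, at B3LYP-D3(BJ)/def2-SVP, in electronic energy, the D3(BJ) dispersion term moves the barrier, counted from the reactant at its lowest located minimum, by 0.1 kcal/mol: the two values count as about the same. For the other basis set, set against B3LYP-D3(BJ)/def2-SVP, B3LYP/6-31G(d)//B3LYP-D3(BJ)/def2-SVP lowers the barrier, counted from the reactant at its lowest located minimum, by 1.3 kcal/mol (this shift includes the effect of dropping the dispersion correction); both barriers are in electronic energy in the gas phase.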